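`C/[N+:7]([CH2-:2])=[CH:5]\C#N.CO/[CH:8]=[CH:4]/C`

The question is how high the barrier of this step is, and what margin belongs on a further step of its class. A methyl group sits on N7 and a cyano group on C5 of the ylide, and a methoxy group sits on C8 and a methyl group on C4 of the alkene, as drawn in `C/[N+:7]([CH2-:2])=[CH:5]\C#N.CO/[CH:8]=[CH:4]/C>>CO[C@H:8]1[CH2:2][N:7](C)[C@H:5](C#N)[C@@H:4]1C`. The step drawn here, read from left to right, is a 1,3-dipolar cycloaddition of an azomethine ylide to an alkene. In `C/[N+:7]([CH2-:2])=[CH:5]\C#N`, N7 carries the formal positive charge and a double bond to C5, C2 is a methylene end with the formal negative charge, and C5 bears one hydrogen beside its cyano group. In `CO/[CH:8]=[CH:4]/C`, C4-C8 is the double bond, and C4 and C8 each bear one hydrogen. Two bonds form between the two molecules: C5 joins C4, and C2 joins C8. C4-C8 and C5-N7 each drop to a single bond. The transition state has the endo shape, with the methyl group on C4 as the reference group. The product `CO[C@H:8]1[CH2:2][N:7](C)[C@H:5](C#N)[C@@H:4]1C` is a five-membered ring closed by the new bonds C5-C4 and C2-C8; it holds N7 as a neutral amine nitrogen and C2 as a ring methylene, while C5, C4 and C8 are ring carbons with one hydrogen each. The two barriers are taken from the separated molecules; one level serves throughout, B3LYP-D3(BJ)/def2-SVP in the gas phase, for geometries and harmonic frequencies too; in this class two molecules meet at the saddle point. Zero-point energy is what a molecule's vibrations keep at absolute zero; a barrier takes in its change from starting point to saddle point. In electronic energy the barrier is 3.5 kcal/mol, with zero-point energy 4.7 kcal/mol: this step's correction comes to +1.2 kcal/mol. Over 62 counted steps of the class: a median correction of +1.6 kcal/mol, +1.2 kcal/mol to +1.8 kcal/mol for four in five; this step's correction lies at the lower end of that range. Adding 1.6 kcal/mol to the electronic barrier of each of these steps gave the one with zero-point energy to within 0.4 kcal/mol in at least four cases in five: the margin to keep. The rule's answer for this step is 5.1 kcal/mol, the calculated barrier 4.7 kcal/mol; they part by 0.4 kcal/mol: inside the margin.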